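What can be read before any energy is known? Start with the drawing: `[CH3:9][OH:8].COC[C:5](COC(C)=O)=[O:1]>>[CH2:9]=[O:8].COC[C@@H:5](COC(C)=O)[OH:1]`. C5 is the carbonyl carbon of the ketone, bonded to O1 and flanked by a methoxymethyl group and an acetoxymethyl group. C9 is the carbon of the alcohol and carries H9, while O8 carries H8. C9-H9 breaks and H9-C5 forms. O8-H8 breaks and H8-O1 forms. The step drawn here, read from left to right, is an uncatalysed transfer of two hydrogens from an alcohol to a carbonyl group.

How hard should that be? The forecaster reasoned that the alcohol would give up its carbon-bound hydrogen reluctantly as a hydride. It thought that two strong bonds would have to stretch at once while partial charge built at both ends. It judged that the oxygen-bearing neighbours of C5 would help the hydride attack a little. The forecaster expected a barrier slightly below that of a simple ketone. And the energy balance? The forecaster reasoned that oxidising the alcohol would cost more than reducing the ketone would regain. It expected this ketone to pull the balance somewhat toward the products, and it still expected the exchange to be uphill.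

Which number is meant by the barrier? Unless something else is named, barriers are counted from the separated molecules and given in electronic energy, in the gas phase, at ωB97M-V/def2-TZVP//B3LYP-D3(BJ)/def2-SVP. On that footing the calculation arrives at a 30.0 kcal/mol barrier at ωB97M-V/def2-TZVP//B3LYP-D3(BJ)/def2-SVP in the gas phase, in electronic energy, above the separated molecules. The blind forecast of 46.0 kcal/mol for the barrier in electronic energy above the separated molecules at ωB97M-V/def2-TZVP//B3LYP-D3(BJ)/def2-SVP in the gas phase was 16.0 kcal/mol too high.

Does that figure survive a change of method on fixed geometries? With the saddle point and the minima on both sides kept as optimised at B3LYP-D3(BJ)/def2-SVP, the barrier in electronic energy above the separated molecules in the gas phase comes to 19.8 kcal/mol at B3LYP-D3(BJ)/def2-SVP, 23.8 kcal/mol at B3LYP-D3(BJ)/6-31G(d), 29.5 kcal/mol at ωB97X-D/def2-TZVP and 30.0 kcal/mol at ωB97M-V/def2-TZVP. How large is each move away from the geometry's own level? In electronic energy in the gas phase, the change from B3LYP-D3(BJ)/def2-SVP to B3LYP-D3(BJ)/6-31G(d)//B3LYP-D3(BJ)/def2-SVP raises the barrier, counted from the separated molecules, by 4.0 kcal/mol. In electronic energy in the gas phase, the change from B3LYP-D3(BJ)/def2-SVP to ωB97X-D/def2-TZVP//B3LYP-D3(BJ)/def2-SVP raises the barrier, counted from the separated molecules, by 9.7 kcal/mol.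

Where does the step lead? The path ends with a 4.3 kcal/mol reaction energy at B3LYP-D3(BJ)/def2-SVP in the gas phase, in electronic energy, between the minima at the two ends of the path. The triple-checked comparison needs a second figure. The path also carries a 3.4 kcal/mol reaction energy at ωB97M-V/def2-TZVP//B3LYP-D3(BJ)/def2-SVP in the gas phase, in electronic energy, between the minima at the two ends of the path. The separated molecules show a 3.4 kcal/mol reaction energy at ωB97M-V/def2-TZVP//B3LYP-D3(BJ)/def2-SVP in the gas phase, in electronic energy, between the separate, relaxed molecules of the two sides. The blind forecast of 5.0 kcal/mol for the reaction energy in electronic energy between the separate, relaxed molecules of the two sides at ωB97M-V/def2-TZVP//B3LYP-D3(BJ)/def2-SVP in the gas phase was 1.6 kcal/mol too high, which counts as a hit.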